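Drawing first: the groups on the reacting atoms. In `[CH:8]#[N+:7][S-:1]` the three heavy atoms form a chain. C8 carries one hydrogen, N7 stands in the middle with the formal plus charge, and S1 at the other end has the formal minus charge and no substituent. The partner `CCOC1=CCCC1` is a five-membered carbon ring with an ethoxy group on one carbon of its double bond. The labels in `CCO[C:9]1=[CH:6]CCC1` mark the two alkene carbons: C9 bears the ethoxy oxygen and a ring methylene, and C6 bears one hydrogen and a ring methylene.

The whole step as drawn is `[CH:8]#[N+:7][S-:1].CCO[C:9]1=[CH:6]CCC1>>CCO[C@@:9]12CCC[C@@H:6]1[CH:8]=[N:7][S:1]2`. Two bonds form: C8-C6 and S1-C9. C8 ends up on the alkene carbon with the hydrogen, and S1 on the alkene carbon with the ethoxy group. C6-C9 drops to a single bond. C8-N7 is drawn triple on the left and double on the right, and C8 keeps its hydrogen. A new ring closes through S1, N7, C8, C6 and C9, and it shares C6-C9 with the carbon ring. C9 then holds oxygen, sulfur and two ring carbons. The formal charges on N7 and S1 are gone on the right.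

The step drawn here, read from left to right, is a 1,3-dipolar cycloaddition of a nitrile sulfide to an alkene.

Two things stay open: where the transition state lies, and how the two new bonds share their change. Conventions for these notes: what follows is electronic energy at B3LYP-D3(BJ)/def2-SVP in the gas phase wherever nothing else is named, with each barrier counted from the complex of the two partners. Also, bond orders are Wiberg bond orders in the IAO basis.

For the atoms C8, C6, S1 and C9, at 1% of the stretch of the path in which the bonds change the electronic energy at B3LYP-D3(BJ)/def2-SVP in the gas phase is 4.3 kcal/mol above the complex of the two partners, with C8-C6 at 2.56 Å (bond order 0.08), S1-C9 at 3.45 Å (0.04).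

Where does the transition state lie? The transition state comes at 19% of the stretch of the path in which the bonds change. How high is it? The climb comes to a barrier of 6.8 kcal/mol in electronic energy above the complex of the two partners at B3LYP-D3(BJ)/def2-SVP in the gas phase. Beside that stands a barrier of 11.3 kcal/mol in electronic energy above the complex of the two partners at ωB97M-V/def2-TZVP//B3LYP-D3(BJ)/def2-SVP in the gas phase. How far have the two forming bonds come at that saddle point? The two forming bonds have made 22% of their change in bond order at the transition state, on average: by that measure (under 40% early, over 60% late) it is early; where it lies on the way, in per cent of the stretch, is another measure.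

Do C8-C6 and S1-C9 change together, or one after the other? Along the path C8-C6 changes before S1-C9. In figures, C8-C6 is half changed at 27% of the stretch of the path in which the bonds change, and S1-C9 is half changed at 57% of that stretch. Along the path the bonds change in one stage.

Turning to C8-C6 and S1-C9 once more, at 51% of the stretch of the path in which the bonds change the electronic energy at B3LYP-D3(BJ)/def2-SVP in the gas phase is 7.2 kcal/mol below the complex of the two partners, with C8-C6 at 1.59 Å (bond order 0.87), S1-C9 at 2.95 Å (0.41).

The point at 51% of that stretch is not the path's end: its energy stands 32.7 kcal/mol above the minimum at the product end of the path. The calculation gives a -39.9 kcal/mol reaction energy in electronic energy between the minima at the two ends of the path at B3LYP-D3(BJ)/def2-SVP in the gas phase. This step's reaction energy is better taken from ωB97M-V/def2-TZVP, which on the same geometries gives -48.6 kcal/mol.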